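`CO[C:3]1=[CH:9][C@@H:4](c2cccnc2)[C:8]1=O`

Start with what hangs on the ring. The ring as drawn is four-membered and carries a carbonyl group. C8 is the carbonyl carbon. C3, next to it, bears a methoxy group and is double-bonded to C9, which has one hydrogen. C4, on the other side of C8, bears a hydrogen and a pyridine ring, and it is also bonded to C9.

The step as drawn is `CO[C:3]1=[CH:9][C@@H:4](c2cccnc2)[C:8]1=O>>CO[C:3](/[CH:9]=[CH:4]/c1cccnc1)=[C:8]=O`.

The step drawn here, read from left to right, is an electrocyclic ring opening of a cyclobutenone to a vinylketene.

One bond breaks and none forms: C8-C4 breaks. C8-C3 rises to a double bond, C9-C4 rises to a double bond, and C3-C9 drops to a single bond. In the product, C8 is the ketene carbon, and the pyridine ring sits on the new alkene at C4. How high is the climb, and where does the step land?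

From the structures, one would expect the pyridine ring on C4 to swing outward as the ring opens. The forecaster reasoned that this swing would put the pyridine ring in conjugation with the new alkene and lower the transition state. It thought the lone pair of the methoxy group on C3 would help by interacting with the developing ketene. The forecaster expected both effects to pull the barrier down. The forecaster reasoned that opening the four-membered ring would be offset by trading a carbon-carbon single bond and a normal carbonyl for a ketene and an extra alkene. The forecaster expected the conjugated product to end up above the reactant.

Now the energies. Unless something else is named, an energy here is an electronic energy at ωB97M-V/def2-TZVP on geometries from B3LYP-D3(BJ)/def2-SVP in the gas phase, and a barrier is counted from the minimum at the reactant end of the path. The calculation finds a barrier in electronic energy above the minimum at the reactant end of the path at ωB97M-V/def2-TZVP//B3LYP-D3(BJ)/def2-SVP in the gas phase that comes to 29.1 kcal/mol. The blind forecast of 27.0 kcal/mol for the barrier in electronic energy above the minimum at the reactant end of the path at ωB97M-V/def2-TZVP//B3LYP-D3(BJ)/def2-SVP in the gas phase came out 2.1 kcal/mol too low.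

The same structures can be rescored with other methods. Keeping the structures of the saddle point and of the minima on both sides as B3LYP-D3(BJ)/def2-SVP gave them, the barrier in electronic energy above the minimum at the reactant end of the path in the gas phase is 23.5 kcal/mol at B3LYP-D3(BJ)/def2-SVP, 23.1 kcal/mol at B3LYP/6-31G(d), 28.0 kcal/mol at M06-2X/6-311+G(d,p), 29.1 kcal/mol at ωB97X-D/def2-TZVP and 29.1 kcal/mol at ωB97M-V/def2-TZVP. Each of these can be set against the method that made the geometries. For the first of them, going from B3LYP-D3(BJ)/def2-SVP to B3LYP/6-31G(d)//B3LYP-D3(BJ)/def2-SVP, in electronic energy in the gas phase, moves the barrier, counted from the minimum at the reactant end of the path, by 0.5 kcal/mol, which counts as about the same. Next, going from B3LYP-D3(BJ)/def2-SVP to M06-2X/6-311+G(d,p)//B3LYP-D3(BJ)/def2-SVP, in electronic energy in the gas phase, raises the barrier, counted from the minimum at the reactant end of the path, by 4.4 kcal/mol. Third in the row, going from B3LYP-D3(BJ)/def2-SVP to ωB97X-D/def2-TZVP//B3LYP-D3(BJ)/def2-SVP, in electronic energy in the gas phase, raises the barrier, counted from the minimum at the reactant end of the path, by 5.6 kcal/mol.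

Concerning where the step lands, the blind forecast of 3.0 kcal/mol for the reaction energy in electronic energy between the minima at the two ends of the path at ωB97M-V/def2-TZVP//B3LYP-D3(BJ)/def2-SVP in the gas phase came out 7.7 kcal/mol too low. The step has a reaction energy of 10.7 kcal/mol in electronic energy between the minima at the two ends of the path at ωB97M-V/def2-TZVP//B3LYP-D3(BJ)/def2-SVP in the gas phase. The geometry method gives a reaction energy of 6.7 kcal/mol in electronic energy between the minima at the two ends of the path at B3LYP-D3(BJ)/def2-SVP in the gas phase.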